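Groups first, from `CC(=O)/[CH:4]=[CH:6]/[CH:8]=[CH2:2].c1coc([CH:3]=[O:5])n1>>CC(=O)[C@H:4]1[CH:6]=[CH:8][CH2:2][C@@H:3](c2ncco2)[O:5]1`: C4 carries the acetyl group, C2 is a bare methylene end, and C3 carries the oxazole ring and the double bond to O5. C6 and C8 stand between C4 and C2 as plain diene carbons.

The step drawn here, read from left to right, is a hetero-Diels-Alder reaction of a diene with a heterodienophile.

C2-C3 forms and C4-O5 forms, so a ring of six atoms closes with O5 in it. C8-C6 rises to a double bond, while C2-C8, C6-C4 and C3-O5 each drop to a single bond. The transition state here is endo, with the acetyl carbonyl group s-cis to the reacting C6-C4 double bond.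

The forecaster reasoned that the acetyl group would pull electron density out of the diene. It reasoned that the aldehyde would be electron-poor too, and that the oxazole ring would make it more so. Such a pair was thought to be mismatched, with a small orbital interaction. The forecaster concluded that the barrier should stand above what a matched pair would show.

For the whole step, the forecaster reasoned that two sigma bonds would replace two pi bonds. It expected the loss of the strong carbon-oxygen pi bond to be only partly repaid by a carbon-oxygen single bond. It judged that the step would be exothermic but less so than all-carbon cases, and that losing conjugation between the acetyl group and the diene would cost a little more.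

Now numbers: here the level is ωB97M-V/def2-TZVP//B3LYP-D3(BJ)/def2-SVP in the gas phase, energies are told in electronic energy and a barrier is measured from the separated molecules, save where something else is named. The calculation finds a saddle point with a barrier of 22.8 kcal/mol in electronic energy above the separated molecules at ωB97M-V/def2-TZVP//B3LYP-D3(BJ)/def2-SVP in the gas phase. On the height of that climb, the blind forecast of 27.0 kcal/mol for the barrier in electronic energy above the separated molecules at ωB97M-V/def2-TZVP//B3LYP-D3(BJ)/def2-SVP in the gas phase turned out 4.2 kcal/mol too high.

Next on the ladder of energy kinds is a barrier of 24.4 kcal/mol in electronic energy with zero-point energy above the separated molecules at ωB97M-V/def2-TZVP//B3LYP-D3(BJ)/def2-SVP in the gas phase, and enthalpy gives a barrier of 23.6 kcal/mol in enthalpy above the separated molecules at ωB97M-V/def2-TZVP//B3LYP-D3(BJ)/def2-SVP in the gas phase. The free energy of activation is the difference in Gibbs free energy between the saddle point and the starting molecules, the quantity a rate constant depends on. With harmonic modes the calculation has a barrier of 37.7 kcal/mol in free energy (harmonic, 1 atm) above the separated molecules at ωB97M-V/def2-TZVP//B3LYP-D3(BJ)/def2-SVP in the gas phase. Treating the low modes differently gives a barrier of 38.7 kcal/mol in free energy (low modes after Grimme, 1 atm) above the separated molecules at ωB97M-V/def2-TZVP//B3LYP-D3(BJ)/def2-SVP in the gas phase. The change of standard state shows in a barrier of 35.8 kcal/mol in free energy (harmonic, 1 M) above the separated molecules at ωB97M-V/def2-TZVP//B3LYP-D3(BJ)/def2-SVP in the gas phase and in a barrier of 36.8 kcal/mol in free energy (low modes after Grimme, 1 M) above the separated molecules at ωB97M-V/def2-TZVP//B3LYP-D3(BJ)/def2-SVP in the gas phase.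

Now the level of theory. On the geometries optimised at B3LYP-D3(BJ)/def2-SVP, the saddle point's and those of the minima on both sides, the barrier in electronic energy above the separated molecules in the gas phase comes to 18.6 kcal/mol at B3LYP-D3(BJ)/def2-SVP, 18.6 kcal/mol at B3LYP-D3(BJ)/6-31G(d), 21.2 kcal/mol at ωB97X-D/def2-SVP and 22.8 kcal/mol at ωB97M-V/def2-TZVP. Against the geometry's own level, from B3LYP-D3(BJ)/def2-SVP to B3LYP-D3(BJ)/6-31G(d)//B3LYP-D3(BJ)/def2-SVP the barrier, counted from the separated molecules, moves by 0.0 kcal/mol: the two values count as about the same; both barriers are in electronic energy in the gas phase. With B3LYP-D3(BJ)/def2-SVP as the reference, ωB97X-D/def2-SVP//B3LYP-D3(BJ)/def2-SVP gives a barrier, counted from the separated molecules, that is 2.6 kcal/mol higher, in electronic energy in the gas phase.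

Solvent last. Going from the gas phase to a conductor-like polarizable continuum model of acetonitrile at B3LYP-D3(BJ)/def2-SVP, in electronic energy, raises the barrier, counted from the separated molecules, by 1.9 kcal/mol. Going from the gas phase to the SMD (solvation model based on density) continuum model of acetonitrile at B3LYP-D3(BJ)/def2-SVP, in electronic energy, raises the barrier, counted from the separated molecules, by 1.3 kcal/mol. Going from the gas phase to the SMD (solvation model based on density) continuum model of toluene at B3LYP-D3(BJ)/def2-SVP, in electronic energy, raises the barrier, counted from the separated molecules, by 1.2 kcal/mol.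

Where the step leads now. The path ends with a reaction energy of -20.0 kcal/mol in electronic energy between the minima at the two ends of the path at ωB97M-V/def2-TZVP//B3LYP-D3(BJ)/def2-SVP in the gas phase. Beside it stands a reaction energy of -14.8 kcal/mol in electronic energy between the minima at the two ends of the path at B3LYP-D3(BJ)/def2-SVP in the gas phase. Next comes a reaction energy of -26.9 kcal/mol in electronic energy between the separate, relaxed molecules of the two sides at ωB97M-V/def2-TZVP//B3LYP-D3(BJ)/def2-SVP in the gas phase. The blind forecast of -16.0 kcal/mol for the reaction energy in electronic energy between the separate, relaxed molecules of the two sides at ωB97M-V/def2-TZVP//B3LYP-D3(BJ)/def2-SVP in the gas phase turned out 10.9 kcal/mol too high.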